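`C[C:3]#[CH:6].N#CC[S:8][OH:5]`

In the alkyne, C3 carries a methyl group and C6, the terminal carbon, carries a hydrogen atom. In the sulfenic acid, S8 carries a cyanomethyl group and O5, and O5 carries H5. The reaction as drawn is `C[C:3]#[CH:6].N#CC[S:8][OH:5]>>C[C:3](=[CH2:6])[S@:8](CC#N)=[O:5]`. The step drawn here, read from left to right, is a syn addition of a sulfenic acid to an alkyne over five centres, giving the vinyl sulfoxide. Reading the two sides, C6-H5 and C3-S8 are the two bonds that form, O5-H5 is the bond that breaks, C6-C3 is drawn triple on the left and double on the right, and S8-O5 goes from single to double. O5 stays on S8, which also bears C3 on the right.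

What number belongs to the saddle point between these two sides, and what becomes of it when the kind of energy or the starting point of the count is changed? Unless something else is named, barriers are counted from the separated molecules and given in electronic energy, in the gas phase, at ωB97M-V/def2-TZVP//B3LYP-D3(BJ)/def2-SVP. On that convention, the calculation finds a barrier of 16.2 kcal/mol above the separated molecules, in electronic energy at ωB97M-V/def2-TZVP//B3LYP-D3(BJ)/def2-SVP in the gas phase. The zero-point term comes in next, with a barrier of 14.4 kcal/mol above the separated molecules, in electronic energy with zero-point energy at ωB97M-V/def2-TZVP//B3LYP-D3(BJ)/def2-SVP in the gas phase. Enthalpy gives a barrier of 13.8 kcal/mol above the separated molecules, in enthalpy at ωB97M-V/def2-TZVP//B3LYP-D3(BJ)/def2-SVP in the gas phase. The step in free energy has a barrier of 25.2 kcal/mol above the separated molecules, in free energy (harmonic, 1 atm) at ωB97M-V/def2-TZVP//B3LYP-D3(BJ)/def2-SVP in the gas phase. The treatment of the low modes then gives a barrier of 25.8 kcal/mol above the separated molecules, in free energy (low modes after Grimme, 1 atm) at ωB97M-V/def2-TZVP//B3LYP-D3(BJ)/def2-SVP in the gas phase.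

The standard state of a free energy for dissolved species is a fixed reference concentration of each species. Referred to that state, the harmonic treatment gives a barrier of 23.3 kcal/mol above the separated molecules, in free energy (harmonic, 1 M) at ωB97M-V/def2-TZVP//B3LYP-D3(BJ)/def2-SVP in the gas phase. The low-mode treatment at that state gives a barrier of 23.9 kcal/mol above the separated molecules, in free energy (low modes after Grimme, 1 M) at ωB97M-V/def2-TZVP//B3LYP-D3(BJ)/def2-SVP in the gas phase.

All of these barriers start from the separated molecules. The two partners also form a complex, and the count can start there. What does the saddle point stand at when it does? The electronic energy gives a barrier of 23.5 kcal/mol above the complex of the two partners, in electronic energy at ωB97M-V/def2-TZVP//B3LYP-D3(BJ)/def2-SVP in the gas phase. Enthalpy from the same complex gives a barrier of 19.7 kcal/mol above the complex of the two partners, in enthalpy at ωB97M-V/def2-TZVP//B3LYP-D3(BJ)/def2-SVP in the gas phase. Free energy from there gives a barrier of 21.9 kcal/mol above the complex of the two partners, in free energy (low modes after Grimme, 1 atm) at ωB97M-V/def2-TZVP//B3LYP-D3(BJ)/def2-SVP in the gas phase.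

Where does the step lead? The double-zeta geometry level has a reaction energy of -14.3 kcal/mol between the minima at the two ends of the path, in electronic energy at B3LYP-D3(BJ)/def2-SVP in the gas phase. The step has a reaction energy of -20.5 kcal/mol between the minima at the two ends of the path, in electronic energy at ωB97M-V/def2-TZVP//B3LYP-D3(BJ)/def2-SVP in the gas phase.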